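Which bonds have to break and which have to form when `Cl[C:2]1=[C:7](c2ccccc2)[O:6][C:5](=[O:10])[C:4]1=[O:9]>>[O+:10]#[C-:5].Cl[C:2]([C:7](c1ccccc1)=[O:6])=[C:4]=[O:9]` is read from left to right?

The step drawn here, read from left to right, is a loss of carbon monoxide from a furan-2,3-dione to an alpha-oxoketene.

Two bonds break, O6-C5 and C5-C4, and both of them end at C5. Those two cuts open the ring and set C5 free with its oxygen, O10. Pairs of atoms that stand apart on the left stay apart on the right: the new bonding lies entirely in bonds that already exist.

The left side holds one molecule, a five-membered ring with one ring oxygen and two neighbouring carbonyl groups. In it, O6 is the ring oxygen, C5 carries O10 and C4 carries O9 as carbonyl oxygens, and C2 and C7 are the carbons of the ring double bond. Chlorine stands on C2, and a phenyl group stands on C7.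

The right side holds two molecules. One is carbon monoxide, `[C-:5]#[O+:10]`, with C5-O10 drawn as a triple bond, a negative formal charge on C5 and a positive one on O10. The other is the open chain `[O:9]=[C:4]=[C:2](Cl)[C:7](=[O:6])c1ccccc1`. In this chain O6-C7 rises to a double bond, giving a ketone at C7. C2-C7 drops to a single bond. C4-C2 rises to a double bond, and C4 becomes the central carbon of the ketene unit.

Everything here is at B3LYP-D3(BJ)/def2-SVP in the gas phase, the geometries and harmonic frequencies too; the class is one in which one molecule becomes two; a reaction energy here is the product side's energy less the reactant side's, taken between the separate, relaxed molecules of the two sides; each species counts as an ideal gas at 1 atm, 298.15 K. The correction of this step is -15.4 kcal/mol: its reaction energy is 29.1 kcal/mol in electronic energy and 13.7 kcal/mol in free energy. -12.7 kcal/mol is the entropy term by itself: splitting one molecule into two trades vibration for translation and rotation; the remaining -2.7 kcal/mol of the correction comes from zero-point energy and thermal enthalpy. Class aside, over 8,144 computed steps in which one molecule becomes two, none larger than 24 non-hydrogen atoms, -15.1 kcal/mol is the median correction, and from -17.1 kcal/mol to -13.3 kcal/mol lie four in five; a step of an unknown class can go by this: take 15.1 kcal/mol off its electronic reaction energy, give or take 2.0 kcal/mol. That margin comes from the steps counted, most of which lose a small molecule, and does not hold for every class: many steps that split a molecule take off about 18 kcal/mol. The 350 steps counted for this class have their median correction at -15.7 kcal/mol, and four in five of the corrections lie between -16.2 kcal/mol and -14.9 kcal/mol; this step lies inside that range. On a further step of the class the estimate of the reaction energy in free energy is its electronic reaction energy less 15.7 kcal/mol, give or take 0.8 kcal/mol, as far as that range reaches from the median; a margin here is on the correction alone, not on the reaction energy's own accuracy. On this step, by the count of molecules alone, 29.1 kcal/mol less 15.1 kcal/mol gives 14.0 kcal/mol, 0.3 kcal/mol from the computed 13.7 kcal/mol: inside the count's margin of 2.0 kcal/mol. By the class's rule the estimate is 29.1 kcal/mol less 15.7 kcal/mol, or 13.4 kcal/mol: a gap of 0.3 kcal/mol to the computed 13.7 kcal/mol, inside that rule's margin of 0.8 kcal/mol; the two estimates are equally close. With the geometries unchanged, a better level, ωB97M-V/def2-TZVP, gives this step an electronic reaction energy of +19.8 kcal/mol.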